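`COc1ccc([C:6]2=[CH:9][C@H:2](C)[N:8]=[N:7][CH2:5]2)cc1`

Notes to self on this one. Reading off the drawing, C2 carries a methyl group and one hydrogen, and it is the drawn stereocentre; its ring neighbours are N8 and C9. C5 is a plain methylene, with N7 and C6 as its neighbours. C6 carries the aryl group, a benzene ring with a methoxy group para to the point of attachment. C9 carries one hydrogen. So the two carbons bonded to nitrogen differ: C2 has the methyl group, and C5 has hydrogens alone.

The reactant with its labels is `COc1ccc([C:6]2=[CH:9][C@H:2](C)[N:8]=[N:7][CH2:5]2)cc1`. It is a single six-membered ring with two adjacent nitrogen atoms joined by a double bond. Each nitrogen is bonded to a saturated ring carbon, and these two saturated carbons flank the ring's carbon-carbon double bond.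

The whole step is `COc1ccc([C:6]2=[CH:9][C@H:2](C)[N:8]=[N:7][CH2:5]2)cc1>>COc1ccc([C:6](/[CH:9]=[CH:2]/C)=[CH2:5])cc1.[N:8]#[N:7]`. C2-N8 breaks and C5-N7 breaks, so the ring opens and both nitrogen atoms leave it. N7-N8 rises to a triple bond, giving dinitrogen, `N#N`. C2-C9 rises to a double bond, C6-C5 rises to a double bond, and C9-C6 drops to a single bond.

The organic product is the open-chain diene `[CH2:5]=[C:6](/[CH:9]=[CH:2]/C)c1ccc(OC)cc1`. Here is where each group ends up. The methyl group stays on C2, which is now one end of the diene. C5 is the other end, a terminal methylene with no substituent. The aryl group stays on C6, an inner carbon of the diene, and C9, the other inner carbon, keeps its hydrogen. As drawn, the methyl group and C6 stand trans across the double bond at C2 and C9. C2 is now a double-bond carbon, so the stereocentre of the reactant is gone. The aryl ring and its methoxy group appear nowhere in the list of changing bonds.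

A card of this reaction's class is counted over 36 reactions that we have computed ourselves, each with a path that joins its two ends; each is, as drawn, a retro-Diels-Alder loss of dinitrogen from a 3,6-dihydropyridazine to a diene; all of them are computed here along the path that forms the new stereogenic double bond in the (E) form, start from a 3,6-dihydropyridazine with groups beside nitrogen and on the double bond, and vary in the group on a double-bond carbon of 3,6-dihydropyridazine, with a fixed methyl group on the saturated ring carbon on the far side of the double bond. At ωB97M-V/def2-TZVP//B3LYP-D3(BJ)/def2-SVP in the gas phase, all energies are electronic; a barrier counts from the minimum at the reactant end of the path. The card's median barrier is 12.3 kcal/mol, and eight of ten of its barriers lie between 11.6 kcal/mol and 12.9 kcal/mol. Tried on its own members, each left out in turn, the median of the others misses the calculated barrier by 0.5 kcal/mol on the mean; 97% of these estimates lie within two kcal/mol. The card's estimate for this reaction, made without it, comes to 12.3 kcal/mol. Computed for this reaction itself, the barrier is 12.9 kcal/mol. That lies at the upper edge of the span of the card's middle eight tenths. The estimate is 0.6 kcal/mol too low; this miss is about as large as the card's mean error, 0.5 kcal/mol. At the saddle point, C2-N8 measures 1.84 Å to 1.90 Å in eight of ten of the card's reactions, 1.87 Å by the card's estimate and 1.90 Å in the calculation; C5-N7 measures 1.74 Å to 1.81 Å in eight of ten of the card's reactions, 1.78 Å by the card's estimate and 1.77 Å in the calculation. By how far its bonds have changed, this is an early transition state.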